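Student: In the addition of `C/N=N\O` to `C=CC`, which bonds change, and how far has each come at the saddle point?

Tutor: Begin with what the drawings show. In `O/[N:7]=[N:5]\[CH3:4]` the nitrogen N5 carries a methyl group, whose carbon is C4 and one of whose hydrogens is H4. N5 is drawn with a double bond to N7, and N7 carries a hydroxyl group. In `C[CH:2]=[CH2:6]` the alkene carbon C2 bears a methyl group and one hydrogen, while C6 is the unsubstituted methylene end. The product `[H]/[O+]=[N:7]/[N:5]([CH:2](C)[CH3:6])[CH2-:4]` is one molecule. In it N5 holds an isopropyl group through C2, C4 is drawn with a formal negative charge, and the oxygen is drawn with a formal positive charge.

Set the two sides next to each other and the list of changes can be read off. C4-H4 breaks. H4-C6 forms. N5-C2 forms. C2-C6 drops to a single bond, as does N5-N7, and the bond from N7 to the oxygen rises to a double bond. The reacting atoms N5, C4, H4, C6 and C2 make up a ring of five atoms at the transition state.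

What would one expect without any numbers? The forecaster reasoned that the charge separation drawn in the product should be costly without a surrounding medium. It mistakenly thought that the negative carbon beside nitrogen would have no group to stabilise it, whereas that carbon is the end of an azomethine imine and shares its charge with N7. The forecaster judged the methyl hydrogens to be non-acidic and the nitrogen to be a weak nucleophile, and it judged the alkene to be unactivated. The forecaster concluded that the electronic reorganisation would be large and that the barrier should be high. On the geometry, the forecaster argued that the hydrogen transfer should be the more advanced event, since it thought that breaking the bond to hydrogen would drive a charge build-up that the nitrogen-carbon bond would quench only afterwards. It therefore expected a stretched bond from C4 to H4 and a nitrogen-carbon contact that would still be long.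

Now the saddle point itself. The calculation gives 1.27 Å for H4-C6 and 2.23 Å for N5-C2 and 1.61 Å for C4-H4 at the transition state. For the breaking bond, the forecast of 1.35 Å for C4-H4 came out 0.26 Å too short. For the nitrogen-carbon contact, the forecast of 2.05 Å for N5-C2 came out 0.18 Å too short.

Lengths of different kinds of bond are awkward to set against each other, and bond orders serve here; by bond order is meant the Wiberg bond order in the IAO basis, by charge the IAO charge, at B3LYP-D3(BJ)/def2-SVP on the data set's geometries. On how far each has come: C4-H4 has made 67% of its change in bond order at the transition state, and N5-C2 has made 29% of its change in bond order. For the new bond to hydrogen, H4-C6 has made 61% of its change in bond order. On which bond is further along: the blind forecast that C4-H4 would be further along than N5-C2 at the transition state holds: at the transition state, N5-C2 is less advanced than C4-H4. The bonds that are not made or broken outright respond too: the calculation gives a bond order of 1.34 for C2-C6 at the transition state and a bond order of 1.26 for C4-N5. As to where the saddle point stands between the two sides, the three forming and breaking bonds have made 52% of their change in bond order on average, and the transition state is central.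

Only now the energies, and a word on conventions is needed: the level is B3LYP-D3/TZVP in the gas phase and the energies are given in electronic energy, unless something else is named; a barrier is counted from the separate reactants, each as the data set optimised it on its own. The energies are the RGD1 data set's own, at B3LYP-D3/TZVP; the set assigned the saddle point to this reaction with a trained classifier and reports no path followed from it at a DFT level; bond orders and charges are ours, at B3LYP-D3(BJ)/def2-SVP on the data set's geometries. The calculation gives a 50.7 kcal/mol barrier in electronic energy at B3LYP-D3/TZVP in the gas phase (above the separate reactants, each as the data set optimised it on its own). On that height, the blind forecast of 47.0 kcal/mol for the barrier in electronic energy at B3LYP-D3/TZVP in the gas phase (above the separate reactants, each as the data set optimised it on its own) came out 3.7 kcal/mol too low. How do the two sides compare? The calculation gives a reaction energy of 4.7 kcal/mol in electronic energy at B3LYP-D3/TZVP in the gas phase (between the molecules of the two sides, each as the data set optimised it on its own). For the way back the calculation gives a reverse barrier of 46.0 kcal/mol in electronic energy at B3LYP-D3/TZVP in the gas phase (above the product as the data set optimised it on its own).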